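`CC(=O)[N-:4]/[N+:1](C)=[N:2]/C.C[C:7]#[C:3]C(F)F`

Start with the drawing. The dipole `C/[N:2]=[N+:1](\C)[N-:4]C(C)=O` is the same in both reactions: N4 carries the formal negative charge and the acetyl group, N1 carries the formal positive charge and a methyl group, and N2 sits at the other end with its own methyl group. The alkyne is where the two reactions part. C7 carries a methyl group in both, and C3 carries the group that varies: difluoromethyl in `C[C:7]#[C:3]C(F)F`, ethyl in `C[C:7]#[C:3]CC`. Two bonds must form, N2-C3 and N4-C7, and a ring of five atoms closes, as drawn in `CC(=O)[N:4]1[C:7](C)=[C:3](C(F)F)[N:2](C)[N:1]1C`. So the varied group sits directly on an atom that gains a bond. The carbon bound to C3 carries two fluorines and one hydrogen in one member, and a methyl group and two hydrogens in the other.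

The forecaster reasoned that the dipole would donate from its highest occupied orbital into the empty orbital of the alkyne. It reasoned that a low acceptor orbital on the alkyne should speed the addition. The forecaster argued that the two fluorines would withdraw density and would lower that orbital. The forecaster assumed that the ethyl group would act as a weak donor and would raise it. The forecaster concluded that the difluoromethyl alkyne should have the lower barrier, by the amount one would expect from swapping a mild acceptor for a weak donor.

Unless something else is named, an energy here is an electronic energy at ωB97M-V/def2-TZVP on geometries from B3LYP-D3(BJ)/def2-SVP in the gas phase, and a barrier is counted from the complex of the two partners. On direction, the blind forecast that the difluoromethyl member would have the lower barrier holds: the barrier in electronic energy above the complex of the two partners at ωB97M-V/def2-TZVP//B3LYP-D3(BJ)/def2-SVP in the gas phase for the difluoromethyl member, 17.4 kcal/mol, is lower than that for the ethyl member, 18.5 kcal/mol. The blind forecast of 3.0 kcal/mol for the gap by which the difluoromethyl member would lie below the other, both barriers taken in electronic energy above the complex of the two partners at ωB97M-V/def2-TZVP//B3LYP-D3(BJ)/def2-SVP in the gas phase, came out 1.9 kcal/mol too large, which counts as a hit. Read from the swap on C3, the barrier in electronic energy above the complex of the two partners at ωB97M-V/def2-TZVP//B3LYP-D3(BJ)/def2-SVP in the gas phase of the difluoromethyl member lies 1.1 kcal/mol below that of the ethyl member.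

Now the two transition states, one member at a time. Bond orders are Wiberg bond orders in the IAO basis, at B3LYP-D3(BJ)/def2-SVP. The group stands on C3. The bond to ask about is then N2-C3, and beside it N4-C7, which closes at the methyl-bearing carbon of the alkyne. Take the difluoromethyl member: at the transition state of the difluoromethyl member, N2-C3 and N4-C7 are about equally far along. And the ethyl member: at the transition state of the ethyl member, N2-C3 and N4-C7 are about equally far along. Across the pair, the two members are about the same in the mean share of their change in bond order that the two forming bonds have made, the share of its change in bond order that N2-C3 has made, the share of its change in bond order that N4-C7 has made and the synchronicity, all at the transition state.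

How far along the path do these saddle points sit? The transition state is early in both members. Where does the step end? The reaction energy in electronic energy between the minima at the two ends of the path at ωB97M-V/def2-TZVP//B3LYP-D3(BJ)/def2-SVP in the gas phase for the ethyl member, -49.7 kcal/mol, and that for the difluoromethyl member, -50.1 kcal/mol, are about the same.

Last, the barriers from the method behind the geometries, for me to set beside the ones above. The difluoromethyl member has a barrier for the difluoromethyl member of 15.8 kcal/mol in electronic energy above the complex of the two partners at B3LYP-D3(BJ)/def2-SVP in the gas phase. The ethyl member has a barrier for the ethyl member of 15.1 kcal/mol in electronic energy above the complex of the two partners at B3LYP-D3(BJ)/def2-SVP in the gas phase.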